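How much does the barrier of this step differ between two kinds of calculation, and what do I allow for on a next step of its class?

Start with the groups at the reacting atoms in the reaction as drawn, `CC[C@:3]12C(C)=[CH:7][C@H:9]([N:5]=[N:2]1)[N:10]=[N:8]2>>CC[c:3]1c(C)[cH:7][cH:9][n:5][n:2]1.[N:10]#[N:8]`. As drawn, from left to right, this step is a retro-Diels-Alder loss of dinitrogen from the bicyclic adduct of an azine and an alkyne.

The reactant `CC[C@:3]12[N:8]=[N:10][C@H:9]([CH:7]=C1C)[N:5]=[N:2]2` has two bridgehead carbons, C3 and C9, joined by three bridges of two atoms each: the double-bonded pair N2 and N5, the double-bonded pair N8 and N10, and a carbon-carbon double bond that ends in C7. C3 carries an ethyl group, and its carbon neighbour in the third bridge carries a methyl group. C9 carries a hydrogen, and so does its neighbour C7. Two bonds break: C3-N8 and N10-C9. The pair N8 and N10 leaves as dinitrogen, `[N:10]#[N:8]`, in which N8-N10 is a triple bond. The other product, `CC[c:3]1[n:2][n:5][cH:9][cH:7]c1C`, has one six-membered ring in place of the bridged frame, running through C3, the methyl-bearing carbon, C7, C9, N5 and N2. In it C3 bears the ethyl group and C9 its hydrogen.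

Geometries from B3LYP-D3(BJ)/def2-SVP; on them electronic energies in the gas phase, barriers from the reactant at its lowest located minimum. This step's barrier is 1.0 kcal/mol at B3LYP/def2-SVP and 1.1 kcal/mol at B3LYP-D3(BJ)/def2-SVP: it moves by +0.1 kcal/mol. Among the 54 steps of its class computed alike the median move is +0.1 kcal/mol; between -0.1 kcal/mol and +0.1 kcal/mol lie eight of ten: this step lies at the upper edge of that span. Little comes from the class's median move, +0.1 kcal/mol, so look to the allowance; take the barrier at B3LYP/def2-SVP of a next step computed alike and add the median of its class; the barrier at B3LYP-D3(BJ)/def2-SVP should lie within 0.2 kcal/mol of that: eight of ten or more of the counted steps lay inside. By themselves this step's two barriers differ by 0.1 kcal/mol; after the median is added the sum, 1.1 kcal/mol, stands 0.0 kcal/mol away, within the allowance. The 54 steps counted do not include this step.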